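Take a look at the reaction as drawn, `C[C@@H:4]1[CH:3]=[C:9]([N+](=O)[O-])[CH2:5][N:1]=[N:8]1>>C/[CH:4]=[CH:3]/[C:9]([N+](=O)[O-])=[CH2:5].[N:1]#[N:8]`. What sits on the reacting atoms? C9 bears a nitro group, and C4 bears a methyl group and one hydrogen, which makes C4 the one stereocentre of the molecule. The step drawn here, read from left to right, is a retro-Diels-Alder loss of dinitrogen from a 3,6-dihydropyridazine to a diene.

Now walk around the ring of the molecule on the left. You count six ring atoms: N1, N8, C4, C3, C9 and C5. Which atoms are joined by double bonds? N1 and N8 form one such pair, and C3 and C9 form the other. N8 is bonded to C4, and N1 is bonded to C5, so the two nitrogens bear no hydrogen and no substituent. C3 bears one hydrogen, and C5 bears two. C9 stands between C3 and C5, with its nitro group as the one substituent on that side of the ring. Where are the formal charges? They all lie in the nitro group, plus on its nitrogen and minus on one oxygen, so the molecule as a whole is neutral.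

Which bonds have to break? There are two: C4-N8 and C5-N1. These are the two single bonds that tie the nitrogen pair to the carbon chain. Does any new connection form between atoms that were apart? None does; the remaining changes are changes of bond order. C4-C3 rises to a double bond, and C9-C5 rises to a double bond. C3-C9 drops to a single bond, and N1-N8 rises to a triple bond.

What do you have on the right? The ring is gone, and there are two molecules: dinitrogen and the open-chain diene `[CH2:5]=[C:9](/[CH:3]=[CH:4]/C)[N+](=O)[O-]`. Its new double bonds give C5 a methylene end and give C4 a methyl group and a hydrogen, with the methyl group drawn trans to C9 across C4-C3, and the stereocentre is gone.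

B3LYP-D3(BJ)/def2-SVP for energies, geometries and harmonic frequencies alike, an ideal gas at 298.15 K and 1 atm; in this class one molecule passes through the saddle point, and barriers count from the reactant at its lowest located minimum. The Gibbs free energy of activation is the electronic barrier plus the changes in zero-point energy and thermal enthalpy, plus the entropy term, which is minus the temperature times the change in entropy. In electronic energy 6.6 kcal/mol, in free energy 5.0 kcal/mol: this reaction's correction comes to -1.6 kcal/mol. By itself the entropy term is -0.1 kcal/mol: on one molecule's way to the saddle point, translation and nearly all rotation stay as they were. 337 reactions counted for the class: a median correction of -1.9 kcal/mol, four in five between -2.3 kcal/mol and -1.3 kcal/mol; here it lies inside that range. A margin of 0.6 kcal/mol around the electronic barrier less 1.9 kcal/mol took in at least four in five of these reactions: keep it for a further reaction. For this reaction the median correction gives 4.7 kcal/mol, the computed barrier 5.0 kcal/mol: a gap of 0.3 kcal/mol, inside the margin.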